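The job in `C/[CH:1]=[CH:4]/[CH2:9][CH2:7]/[CH:8]=[CH:2]/c1cc(F)cc(F)c1>>C[C@@H:1]([CH:4]=[CH2:9])[C@H:2](c1cc(F)cc(F)c1)[CH:8]=[CH2:7]` is to make C1-C2 and to break C9-C7. C1 carries the methyl group and C2 carries the difluorophenyl ring, so the new bond joins the two substituted ends of the chain, while C9 and C7, the two methylene carbons in the middle, part company. C4-C9 rises to a double bond and C7-C8 rises to a double bond. C1-C4 drops to a single bond and C8-C2 drops to a single bond. Both double bonds of the reactant are drawn trans, and the product has stereocentres at C1 and C2, each bearing one of the two new end alkenes.

As drawn, from left to right, this step is a Cope rearrangement.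

At the saddle point the reacting atoms, C1, C4, C9, C7, C8 and C2, form a ring of six atoms, and its shape is a boat: they lie roughly as in the boat form of cyclohexane, not as in its chair form.

I make molecules, and what I want from a calculation is the height of this barrier. But a barrier always belongs to some level. How high is it where the geometry was found? What do other levels give for this saddle point? How far does each of them differ from that number?

The saddle point and the minima on both sides were optimised at B3LYP-D3(BJ)/def2-SVP; each other level is a single point on those geometries. Here the level is B3LYP-D3(BJ)/def2-SVP in the gas phase, energies are told in electronic energy and a barrier is measured from the reactant at its lowest located minimum, save where something else is named. On that footing the step faces a barrier that comes to 39.3 kcal/mol in electronic energy above the reactant at its lowest located minimum at B3LYP-D3(BJ)/def2-SVP in the gas phase. The first single point returns a barrier that comes to 45.8 kcal/mol in electronic energy above the reactant at its lowest located minimum at B3LYP/def2-SVP//B3LYP-D3(BJ)/def2-SVP in the gas phase. The second brings a barrier that comes to 43.7 kcal/mol in electronic energy above the reactant at its lowest located minimum at PBE0-D3(BJ)/def2-SVP//B3LYP-D3(BJ)/def2-SVP in the gas phase. The third has a barrier that comes to 48.4 kcal/mol in electronic energy above the reactant at its lowest located minimum at ωB97X-D/def2-SVP//B3LYP-D3(BJ)/def2-SVP in the gas phase.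

Now the other end of the path, the product set against the reactant. For the geometry's own level the calculation reports a 7.9 kcal/mol reaction energy in electronic energy between the reactant and the product, each at its lowest located minimum at B3LYP-D3(BJ)/def2-SVP in the gas phase. The first single point yields a 12.2 kcal/mol reaction energy in electronic energy between the reactant and the product, each at its lowest located minimum at B3LYP/def2-SVP//B3LYP-D3(BJ)/def2-SVP in the gas phase. The second comes with an 8.3 kcal/mol reaction energy in electronic energy between the reactant and the product, each at its lowest located minimum at PBE0-D3(BJ)/def2-SVP//B3LYP-D3(BJ)/def2-SVP in the gas phase. The third shows a 6.5 kcal/mol reaction energy in electronic energy between the reactant and the product, each at its lowest located minimum at ωB97X-D/def2-SVP//B3LYP-D3(BJ)/def2-SVP in the gas phase.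

Back to the barrier, and to how far each single point stands from the geometry's own level, taken in the order used above. For the first, from B3LYP-D3(BJ)/def2-SVP to B3LYP/def2-SVP//B3LYP-D3(BJ)/def2-SVP the barrier, counted from the reactant at its lowest located minimum, rises by 6.5 kcal/mol; both barriers are in electronic energy in the gas phase. For the second, from B3LYP-D3(BJ)/def2-SVP to PBE0-D3(BJ)/def2-SVP//B3LYP-D3(BJ)/def2-SVP the barrier, counted from the reactant at its lowest located minimum, rises by 4.4 kcal/mol; both barriers are in electronic energy in the gas phase. For the third, from B3LYP-D3(BJ)/def2-SVP to ωB97X-D/def2-SVP//B3LYP-D3(BJ)/def2-SVP the barrier, counted from the reactant at its lowest located minimum, rises by 9.1 kcal/mol; both barriers are in electronic energy in the gas phase.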